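`COC(=O)[C:8]1=[C:4](C)[CH2:1][S@@:5](=O)[O:7][CH2:3]1>>COC(=O)[C:8]([C:4](C)=[CH2:1])=[CH2:3].O=[S:5]=[O:7]`

`C[C:4]1=[C:8](Br)[CH2:3][O:7][S@:5](=O)[CH2:1]1>>C[C:4]([C:8](Br)=[CH2:3])=[CH2:1].O=[S:5]=[O:7]`

Each of the two reactions drawn here, read from left to right, is a retro-hetero-Diels-Alder loss of sulfur dioxide from a sultine to a diene.

The methoxycarbonyl member carries a methoxycarbonyl group on C8 where the bromo member carries a bromine atom; that is the single change between the two structures. Each reactant is a six-membered ring of C1, C4, C8, C3, O7 and S5, with a carbon-carbon double bond between C4 and C8, a methyl group on C4, and methylene carbons at C1 and C3. S5 is bonded to C1 and to the ring oxygen O7, and it bears a further oxygen through a double bond. In both reactions C1-S5 breaks and C3-O7 breaks, and no bond forms between atoms that were apart. C4-C8 drops to a single bond, while C1-C4, C8-C3 and O7-S5 each rise to a double bond. The varied group stands on C8, a ring carbon that holds neither broken bond; C8 is bonded directly to C3, one end of the broken C3-O7 bond. The products are sulfur dioxide, made of S5, O7 and the second oxygen, and a diene with the chain C1, C4, C8, C3. That diene keeps the methyl group on C4 and, on C8, the methoxycarbonyl group in the methoxycarbonyl member and the bromine atom in the bromo member.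

The barriers are given in electronic energy, in the gas phase; no lower barrier is named where the two lie within 1.0 kcal/mol; one set of geometries, from B3LYP-D3(BJ)/def2-SVP, serves both levels; for either member a barrier is the height above the reactant at its lowest located minimum. At B3LYP/def2-SVP one finds a barrier of 18.5 kcal/mol for the methoxycarbonyl member and of 22.8 kcal/mol for the bromo member; the methoxycarbonyl member's is the lower by 4.3 kcal/mol. The methoxycarbonyl member comes to a barrier of 17.4 kcal/mol at B3LYP-D3(BJ)/def2-SVP, the bromo member to one of 21.7 kcal/mol; the methoxycarbonyl member's is the lower by 4.3 kcal/mol. The barriers move by -1.1 kcal/mol for the methoxycarbonyl member and by -1.1 kcal/mol for the bromo member between B3LYP/def2-SVP and B3LYP-D3(BJ)/def2-SVP: taken as the bromo member's barrier less the methoxycarbonyl member's, the gap is +4.3 kcal/mol before the change and after, the same to the tenth. Among 306 counted pairs that 266 reactions of the class form, 0.6 kcal/mol is the median size of a barrier's move and 0.2 kcal/mol that of a gap's; eight of ten gaps move by 0.7 kcal/mol or less; taken over the 168 pairs whose gap is called at B3LYP/def2-SVP: the same order at B3LYP-D3(BJ)/def2-SVP in 145, the other order in none, too close to call in 23; the class's count takes in this pair too. If a further pair of this class is in question, the gap at B3LYP/def2-SVP stands for the gap at B3LYP-D3(BJ)/def2-SVP, give or take 0.7 kcal/mol in eight cases of ten; a barrier by itself moves by 0.6 kcal/mol in the median, at least twice as far as a gap (0.2 kcal/mol); these numbers leave aside how near either level comes to the truth. Here the gap moves by 0.0 kcal/mol, which is within the allowance of 0.7 kcal/mol; and the order stands: the lower barrier is the methoxycarbonyl member's at B3LYP/def2-SVP and at B3LYP-D3(BJ)/def2-SVP.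

How often such an estimate holds was counted on some computed cases of the class; for further cases it may hold less often.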